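Bonds to make in `CS[c:1]1o[cH:5][cH:8][cH:2]1.N#C/[CH:7]=[CH:4]\C#N>>CS[C@:1]12O[C@H:5]([CH:8]=[CH:2]1)[C@H:4](C#N)[C@@H:7]2C#N`: C1-C7 and C5-C4. As drawn, from left to right, this step is a Diels-Alder reaction. On the left stands a furan, a five-membered ring in which the oxygen is bonded to C1 and C5, with C2 and C8 completing the ring. C1 carries a methylthio group through its sulfur, while C2, C8 and C5 each carry one hydrogen. Its partner is a cis alkene with a double bond between C7 and C4, and each of these two carbons has one hydrogen and one cyano group. On the right stands a single bicyclic molecule. Its six-membered carbon ring runs C1, C2, C8, C5, C4, C7, and the oxygen bridges C1 and C5. In the Kekulé drawing of the furan, C1-C2 and C8-C5 are double bonds and C2-C8 is a single bond. On the product side, C1-C2 drops to a single bond, C8-C5 drops to a single bond, and C2-C8 rises to a double bond. C7-C4 drops to a single bond as well. C1 now has sulfur, oxygen, C2 and C7 as neighbours, and C5 has hydrogen, oxygen, C8 and C4. The transition state is the endo one, with cyano as the reference group. By reaction energy is meant the difference between the separate, relaxed molecules of the two sides; only the level of the energy changes: the geometries are those of B3LYP-D3(BJ)/def2-SVP; electronic energies in the gas phase are used throughout. This step's reaction energy is -10.3 kcal/mol at B3LYP-D3(BJ)/def2-SVP and -5.4 kcal/mol at B3LYP-D3(BJ)/def2-TZVP; that is a shift of +4.9 kcal/mol. Among the 4,069 steps counted for this class, the shift has a median of +7.6 kcal/mol, eight of ten from +5.0 kcal/mol to +8.9 kcal/mol; among those counted, this step lies under that span. As to a further step of the class, its reaction energy at B3LYP-D3(BJ)/def2-SVP plus 7.6 kcal/mol stands for the one at B3LYP-D3(BJ)/def2-TZVP, with a margin of 2.6 kcal/mol (how far the span above reaches from its median); what the margin covers is the shift's spread among the counted steps, not the error of either level. On this step: -10.3 kcal/mol plus 7.6 kcal/mol gives -2.7 kcal/mol; at B3LYP-D3(BJ)/def2-TZVP the calculation gives -5.4 kcal/mol, 2.7 kcal/mol away, outside the margin. On the same geometries the more reliable ωB97M-V/def2-TZVP gives this step a reaction energy of -16.6 kcal/mol.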